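`F[Si:7](F)(F)[CH2:3]/[CH:8]=[CH:4]/C1CCC1>>F[Si:7](F)(F)[C@H:4](C1CCC1)[CH:8]=[CH2:3]`

`F[Si:7](F)(F)[CH2:3]/[CH:8]=[CH:4]/c1cccnc1>>F[Si:7](F)(F)[C@@H:4](c1cccnc1)[CH:8]=[CH2:3]`

The pair shown is made of two reactions of a single class: from left to right as drawn, a 1,3-silyl shift of an allylsilane each time.

The single change between the two structures is the group on C4: the cyclobutyl member carries a saturated ring of four carbon atoms there, and the 3-pyridyl member carries a six-membered pyridine ring, joined through the ring carbon two bonds from its nitrogen atom. On the left-hand side of each reaction stands an allylsilane: the trifluorosilyl group is bonded to the methylene carbon C3, C3 is singly bonded to C8, and C8 is doubly bonded to C4. On the right-hand side stands an isomer with the trifluorosilyl group on C4 and a terminal vinyl group made up of C8 and C3. The right-hand side has the new bond Si7-C4, and Si7-C3 is lost. C3-C8 rises to a double bond, and C8-C4 drops to a single bond. The varied group is bonded directly to C4 on both sides, and C4 is one of the atoms whose bonds change. On the left-hand side the group is a substituent on the alkene carbon C4; on the right-hand side, C4 carries it beside Si7, C8 and one hydrogen atom.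

Which member has the lower, that is the more negative, reaction energy is said only for differences above 1.0 kcal/mol; one definition serves both members: right-hand side less left-hand side, taken between the reactant and the product, each at its lowest located minimum; the four reaction energies are electronic energies, computed for the gas phase; the structures of reactants and products were optimised once, at B3LYP-D3(BJ)/def2-SVP, and both levels use them.

The cyclobutyl member has a reaction energy of 2.9 kcal/mol at M06-2X/def2-TZVP, the 3-pyridyl member one of 6.3 kcal/mol; the two differ by 3.4 kcal/mol, with the cyclobutyl member the lower.

Taken at ωB97M-V/def2-TZVP, the reaction energy is 2.8 kcal/mol in the cyclobutyl member's case and 5.5 kcal/mol in the 3-pyridyl member's; the difference comes to 2.7 kcal/mol, and the lower value belongs to the cyclobutyl member.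

Run the 3-pyridyl member's reaction forwards and the cyclobutyl member's backwards, on paper: the energy of that exchange is the 3-pyridyl member's reaction energy less the cyclobutyl member's.

The shifts from M06-2X/def2-TZVP to ωB97M-V/def2-TZVP are -0.1 kcal/mol (the cyclobutyl member) and -0.8 kcal/mol (the 3-pyridyl member); the difference between the two changes by 0.7 kcal/mol, from +3.4 kcal/mol to +2.7 kcal/mol.

For 245 pairs from 186 reactions of the class, signs aside, the median is 0.5 kcal/mol for a reaction energy's shift and 0.2 kcal/mol for a difference's change, and 0.6 kcal/mol bounds the change in eight pairs out of ten; of 123 pairs with a lower member at M06-2X/def2-TZVP, that member is still the lower at ωB97M-V/def2-TZVP in 99, the other one in none, and the call is too close in 24; this pair was itself counted.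

If the pair is a new one of this class, take the difference as it stands at M06-2X/def2-TZVP and use that value at ωB97M-V/def2-TZVP: eight pairs out of ten stay within 0.6 kcal/mol; in 99 of the 123 ranked pairs the lower member stays the same; the 0.2 kcal/mol of a difference compares with 0.5 kcal/mol for a reaction energy on its own: at least double; the counts compare one setting with the other and give no verdict on either level.

This pair: a change of 0.7 kcal/mol in the difference, outside the 0.6 kcal/mol that covers eight pairs in ten; at M06-2X/def2-TZVP as at ωB97M-V/def2-TZVP, the lower reaction energy belongs to the cyclobutyl member.

How often such an estimate holds was counted on some computed cases of the class; for further cases it may hold less often.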